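A: The bond to make and the bond to break stand in `C/C(O)=[C:3](O)\[C:8]([OH:7])=[C:4](/C)N>>[H]/[O+:7]=[C-:8]/[C:4](C)(N)/[C:3](O)=C(\C)O`: C3-C4 forms and C3-C8 breaks.

B: So C3 moves from C8 to C4. What does each of these atoms carry in the structure on the left?

A: C3 bears a hydroxyl group and a double bond to a carbon that holds a methyl group and a second hydroxyl group. C8 bears the hydroxyl oxygen O7, and C4 bears a methyl group and an amino group. C8 and C4 share a double bond.

B: And in the structure on the right?

A: C4 has four single bonds: to C3, to C8, to the methyl carbon and to the nitrogen. C8-C4 drops to a single bond and C8-O7 rises to a double bond. C8 is left with two neighbours, O7 and C4. O7 keeps its hydrogen and is drawn with a positive formal charge, and C8 is drawn with a negative one.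

B: What stays as it was?

A: The double bond from C3 to the carbon with the methyl group and the hydroxyl group stands on both sides.

B: On what footing do we read the path?

A: Throughout, barriers are counted from the minimum at the reactant end of the path; unless something else is named they are given in electronic energy, in the gas phase, at B3LYP-D3(BJ)/def2-SVP. Also, charges are IAO charges and bond orders are Wiberg bond orders in the IAO basis.

B: Where does C3 stand with respect to C4 and C8 at a point on the climb?

A: For C3, at 24% of the stretch of the path in which the bonds change the electronic energy at B3LYP-D3(BJ)/def2-SVP in the gas phase is 41.6 kcal/mol above the minimum at the reactant end of the path, with C3-C4 at 2.17 Å (bond order 0.10), C3-C8 at 1.50 Å (0.97).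

B: How high is the barrier?

A: The climb comes out as a 58.0 kcal/mol barrier in electronic energy above the minimum at the reactant end of the path at B3LYP-D3(BJ)/def2-SVP in the gas phase. Beside it stands a 57.7 kcal/mol barrier in electronic energy above the minimum at the reactant end of the path at ωB97M-V/def2-TZVP//B3LYP-D3(BJ)/def2-SVP in the gas phase.

B: Where does the transition state lie?

A: The transition state lies at 68% of the stretch of the path in which the bonds change. Also, judged by how far the bond changes have come, the transition state is central. The path runs in one stage.

B: And where is C3 at a point past the transition state?

A: Take C3 again: at 75% of the stretch of the path in which the bonds change the electronic energy at B3LYP-D3(BJ)/def2-SVP in the gas phase is 57.4 kcal/mol above the minimum at the reactant end of the path, with C3-C4 at 1.63 Å (bond order 0.72), C3-C8 at 1.80 Å (0.49). At 75% of that stretch the path is not yet at its end: the energy there lies 8.3 kcal/mol above the minimum at the product end of the path. The calculation gives a 49.1 kcal/mol reaction energy in electronic energy between the minima at the two ends of the path at B3LYP-D3(BJ)/def2-SVP in the gas phase.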